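`C=C/[CH:9]=[N+:8](/C)[O-:2].FC[C:7]#[CH:5]>>C=C[C@H:9]1[N:8](C)[O:2][C:7](CF)=[CH:5]1`

`C/[CH:9]=[N+:8](/C)[O-:2].FC[C:7]#[CH:5]>>C[C@@H:9]1[N:8](C)[O:2][C:7](CF)=[CH:5]1`

As drawn, from left to right, either reaction is a 1,3-dipolar cycloaddition of a nitrone to an alkyne.

The single change between the two structures stands on C9 of the nitrone: the vinyl member has a vinyl group there, the methyl member a methyl group. C9 is an atom of a new bond, so the changed group sits directly on a reacting atom. Apart from that group, the nitrone is the same in both members: C9 carries one hydrogen and is double-bonded to N8, N8 carries a methyl group and a formal positive charge, and O2, bonded to N8, carries a formal negative charge. The partner, also the same, is a terminal alkyne: C5 carries the hydrogen, and C7, joined to C5 by the triple bond, carries a fluoromethyl group. In each reaction two bonds form, C9-C5 and O2-C7. C9-N8 drops to a single bond, and C5-C7 drops to a double bond. Each product holds a five-membered ring of O2, N8, C9, C5 and C7, with a methyl group on N8 and the fluoromethyl group on C7. C9 in that ring is a stereocentre bearing one hydrogen and the vinyl group in the vinyl member's product, the methyl group in the methyl member's.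

One set of geometries, from the gas phase, serves both media; all barriers here are electronic energies from one level, B3LYP-D3(BJ)/def2-SVP; the zero of both barriers is the separated molecules; a gap is called only where it is larger than 1.0 kcal/mol.

The barriers in the gas phase are 8.0 kcal/mol for the vinyl member and 5.8 kcal/mol for the methyl member, a gap of 2.2 kcal/mol with the methyl member as the lower.

In a conductor-like polarizable continuum model of acetonitrile, the vinyl member has a barrier of 12.1 kcal/mol and the methyl member one of 10.0 kcal/mol: the two lie 2.1 kcal/mol apart, and the methyl member has the lower barrier.

Between the gas phase and the conductor-like model of acetonitrile the two barriers move by +4.1 kcal/mol (the vinyl member) and +4.2 kcal/mol (the methyl member); the gap between the two, counted as the methyl member's barrier less the vinyl member's, changes from -2.2 kcal/mol to -2.1 kcal/mol, by 0.1 kcal/mol.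

Across 438 counted pairs of 420 reactions in this class, the median size of a barrier's move is 4.0 kcal/mol, that of a gap's move 0.4 kcal/mol; 0.9 kcal/mol or less is the move of eight gaps in ten; of the 285 pairs with a called gap in the gas phase the order is the same in the conductor-like model of acetonitrile for 244, the other way round for 2 and too close to call for 39; this pair is one of those counted.

For a further pair of this class, the gap in the gas phase stands for the gap in the conductor-like model of acetonitrile, give or take 0.9 kcal/mol in eight cases of ten; a single barrier is another matter: its median move, 4.0 kcal/mol, is at least twice the gap's, 0.4 kcal/mol; these numbers are on the change of medium alone, not on how true the continuum model is.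

Here the gap moves by 0.1 kcal/mol, which is within the allowance of 0.9 kcal/mol; and the order stands: the lower barrier is the methyl member's in the gas phase and in the conductor-like model of acetonitrile.

How often such an estimate holds was counted on some computed cases of the class; for further cases it may hold less often.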